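Take the bonds in `C[N:1]=[C:6]=NCC#N.C[C:4](=[O:8])[OH:9]>>C[NH:1]/[C:6](=N/CC#N)[O:8][C:4](C)=[O:9]`: N1-H9 and C6-O8 form, and O9-H9 breaks. The acid `C[C:4](=[O:8])[OH:9]` brings H9 on O9 and its carbonyl oxygen O8, while the carbodiimide `C[N:1]=[C:6]=NCC#N` offers N1 and its central carbon C6. The drawn structures ask for further changes. N1-C6 drops to a single bond, C4-O9 rises to a double bond, and O8-C4 drops to a single bond.

As drawn, from left to right, this step is an addition of a carboxylic acid to a carbodiimide over a ring of six, giving the O-acylisourea.

How high is the saddle point between these two ends? That question stays incomplete until two others are answered: which kind of energy is meant, and where does the count begin? Before any height is quoted, the terms: the level here is ωB97M-V/def2-TZVP//B3LYP-D3(BJ)/def2-SVP in the gas phase and the kind of energy electronic energy, save where another is named; a barrier is measured from the separated molecules.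

The calculation finds an 8.1 kcal/mol barrier in electronic energy above the separated molecules at ωB97M-V/def2-TZVP//B3LYP-D3(BJ)/def2-SVP in the gas phase. Is that bare figure all that has to be known? It leaves the vibrations out. Zero-point energy is the energy of vibration that a molecule retains even in its lowest state. With that term included, the saddle point carries a 6.9 kcal/mol barrier in electronic energy with zero-point energy above the separated molecules at ωB97M-V/def2-TZVP//B3LYP-D3(BJ)/def2-SVP in the gas phase. Taking enthalpy as the measure, the same saddle point shows a 6.4 kcal/mol barrier in enthalpy above the separated molecules at ωB97M-V/def2-TZVP//B3LYP-D3(BJ)/def2-SVP in the gas phase.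

Free energy comes next, and here the treatment has to be spelled out. The harmonic treatment yields an 18.5 kcal/mol barrier in free energy (harmonic, 1 atm) above the separated molecules at ωB97M-V/def2-TZVP//B3LYP-D3(BJ)/def2-SVP in the gas phase. How are the low modes handled, though? Treated after Grimme, they bring a 19.6 kcal/mol barrier in free energy (low modes after Grimme, 1 atm) above the separated molecules at ωB97M-V/def2-TZVP//B3LYP-D3(BJ)/def2-SVP in the gas phase. One choice is still open, the standard state. Return to the harmonic treatment and change it, and the calculation arrives at a 16.6 kcal/mol barrier in free energy (harmonic, 1 M) above the separated molecules at ωB97M-V/def2-TZVP//B3LYP-D3(BJ)/def2-SVP in the gas phase. Keep the low modes after Grimme, and the same change gives a 17.7 kcal/mol barrier in free energy (low modes after Grimme, 1 M) above the separated molecules at ωB97M-V/def2-TZVP//B3LYP-D3(BJ)/def2-SVP in the gas phase.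

So far every count has begun at the separated molecules. Is that the right zero to ask about? The two partners also form a complex, and a count can begin there. Measured from that complex, the saddle point has an 18.7 kcal/mol barrier in electronic energy above the complex of the two partners at ωB97M-V/def2-TZVP//B3LYP-D3(BJ)/def2-SVP in the gas phase. The matching count with the Grimme treatment comes out as a 16.8 kcal/mol barrier in free energy (low modes after Grimme, 1 M) above the complex of the two partners at ωB97M-V/def2-TZVP//B3LYP-D3(BJ)/def2-SVP in the gas phase.

How far apart do the two zeros lie? Counted from the complex of the two partners the barrier in electronic energy at B3LYP-D3(BJ)/def2-SVP in the gas phase is 14.4 kcal/mol higher than counted from the separated molecules. One caution: in a basis of this size each partner borrows the other's basis functions once the two are close, which lowers the complex and the transition state by a few kcal/mol against the separated molecules (basis-set superposition).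

Where does the step lead? The path ends at `C[NH:1]/[C:6](=N/CC#N)[O:8][C:4](C)=[O:9]`, with the former H9 on N1 and O8 on C6. The calculation has a -12.3 kcal/mol reaction energy in electronic energy between the minima at the two ends of the path at ωB97M-V/def2-TZVP//B3LYP-D3(BJ)/def2-SVP in the gas phase. The path also shows a -10.9 kcal/mol reaction energy in electronic energy between the minima at the two ends of the path at B3LYP-D3(BJ)/def2-SVP in the gas phase.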